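Can you walk me along this reaction, from the structures to the result?

Gladly. We start with the drawing alone: `CC(=O)[CH:6]=[N+:2]=[N-:8].C[C:3]#[C:9]C(F)F>>CC(=O)[C@H:6]1[N:2]=[N:8][C:9](C(F)F)=[C:3]1C`.

Read the left side atom by atom. In the diazo compound, C6 bears one hydrogen and a carbonyl group, and the carbon of that carbonyl group carries a methyl group. C6 is joined by a double bond to N2, which carries a formal plus charge, and N2 is joined by a double bond to the terminal nitrogen N8, which carries a formal minus charge. In the alkyne, C3 and C9 are joined by a triple bond; C3 bears a methyl group and C9 a difluoromethyl group. So a carbonyl group sits directly on one reacting carbon, and the two fluorines sit one carbon away from another.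

Now the right side. Two bonds form, C6-C3 and N8-C9, so C6, N2, N8, C9 and C3 make up a ring of five atoms. C6-N2 drops to a single bond. C3-C9 goes from a triple bond to a double bond. N2-N8 is drawn as a double bond on both sides of the arrow, and the two formal charges are gone on the right.

The step drawn here, read from left to right, is a 1,3-dipolar cycloaddition of a diazo compound to an alkyne.

To follow it along the path we need two conventions. Here the level is B3LYP-D3(BJ)/def2-SVP in the gas phase, energies are told in electronic energy and a barrier is measured from the complex of the two partners, save where something else is named. By bond order is meant the Wiberg bond order in the IAO basis. The path has a single stage.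

Fix your eye on the two pairs that carry the new bonds, C6 with C3 and N8 with C9. At 3% of the stretch of the path in which the bonds change, the electronic energy at B3LYP-D3(BJ)/def2-SVP in the gas phase is 14.4 kcal/mol above the complex of the two partners, with C6-C3 at 2.63 Å (bond order 0.06), N8-C9 at 2.52 Å (0.06).

Where does the transition state lie? 35% of the stretch of the path in which the bonds change lies before the transition state.

How do the bond changes stand there? Judged by how far the bond changes have come at the transition state, 28% on average (under 40% early, over 60% late), the transition state is early; the per cent of the stretch says where it lies on the way, which is another measure.

Its geometry can be told too: the reacting atoms form a ring of five atoms, and the carbonyl group on C6 is s-trans, with its oxygen on the side of its bond to C6 away from the double bond C6-N2.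

How high is that transition state? The calculation finds a barrier of 22.6 kcal/mol above the complex of the two partners, in electronic energy at B3LYP-D3(BJ)/def2-SVP in the gas phase. Beside it stands a barrier of 23.5 kcal/mol above the complex of the two partners, in electronic energy at ωB97M-V/def2-TZVP//B3LYP-D3(BJ)/def2-SVP in the gas phase.

Return to C6-C3 and N8-C9 at that place on the path. At 35% of the stretch of the path in which the bonds change, the electronic energy at B3LYP-D3(BJ)/def2-SVP in the gas phase is 22.6 kcal/mol above the complex of the two partners, with C6-C3 at 2.25 Å (bond order 0.30), N8-C9 at 2.20 Å (0.30).

The path goes on beyond the point at 35% of that stretch: the energy there is still 62.1 kcal/mol above the minimum at the product end of the path. The step as a whole has a reaction energy that comes to -39.5 kcal/mol between the minima at the two ends of the path, in electronic energy at B3LYP-D3(BJ)/def2-SVP in the gas phase.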